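The atoms to watch in `C[C@H:7]1[CH:5]=[C:6](C(F)(F)F)[CH2:2][S:4]1(=O)=O>>C/[CH:7]=[CH:5]\[C:6](C(F)(F)F)=[CH2:2].O=[S:4]=O` are C7 and C2, the two carbons bonded to S4. C7 carries a methyl group and one hydrogen, and it is the stereocentre of the molecule. C2 carries two hydrogens. S4 holds two oxygens by double bonds. Next door to C2 stands C6, which bears the trifluoromethyl group, and next door to C7 stands C5, which bears one hydrogen; C5 and C6 share the carbon-carbon double bond of the ring. The reactant is a five-membered ring with one sulfur atom in it. The two carbons on sulfur are not alike as drawn: one has a methyl group, the other has hydrogens alone, and the trifluoromethyl group stands one atom away from C2.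

The step drawn here, read from left to right, is a cheletropic loss of sulfur dioxide from a 3-sulfolene to a diene.

Compare the two sides of the arrow. Two bonds break, C7-S4 and C2-S4. The sulfur leaves with both of its oxygens as sulfur dioxide. What stays behind is an open chain of four carbons, C7, C5, C6 and C2, with the methyl group on C7 and the trifluoromethyl group on C6. C7-C5 rises to a double bond, C6-C2 rises to a double bond as well, and C5-C6 drops to a single bond. No new bond links two atoms that were apart in the ring.

Three things stay open. How high is the climb? Where along the path does the transition state lie? And do C7-S4 and C2-S4 let go together or one after the other?

For the energies, barriers are counted from the minimum at the reactant end of the path; unless something else is named they are given in electronic energy, in the gas phase, at B3LYP-D3(BJ)/def2-SVP. For the bonds, by bond order is meant the Wiberg bond order in the IAO basis, by charge the IAO charge.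

The place to start is the ring itself, at sulfur and its two carbons. 1% into the stretch of the path in which the bonds change, the electronic energy at B3LYP-D3(BJ)/def2-SVP in the gas phase stands at 5.9 kcal/mol above the minimum at the reactant end of the path; C7-S4 is 1.91 Å long (bond order 0.68), C2-S4 is 1.87 Å long (0.71).

The pair of bonds to sulfur is what to follow from here. At what point of the path does each of them reach the middle of its change? C7-S4 reaches half of its change at 44% of the stretch of the path in which the bonds change, and C2-S4 reaches half of its change at 50% of that stretch. Along the path the bonds change in one stage.

Now to the top of the climb. The transition state comes at 53% of the stretch of the path in which the bonds change, and judged by how far the bond changes have come, the transition state is central. The climb to that point comes out as a 23.8 kcal/mol barrier in electronic energy above the minimum at the reactant end of the path at B3LYP-D3(BJ)/def2-SVP in the gas phase. Beside it stands a 38.5 kcal/mol barrier in electronic energy above the minimum at the reactant end of the path at ωB97M-V/def2-TZVP//B3LYP-D3(BJ)/def2-SVP in the gas phase.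

Past the top, the thing to look at is what remains of the two bonds to sulfur. 73% into the stretch of the path in which the bonds change, the electronic energy at B3LYP-D3(BJ)/def2-SVP in the gas phase stands at 20.4 kcal/mol above the minimum at the reactant end of the path; C7-S4 is 2.61 Å long (bond order 0.13), C2-S4 is 2.54 Å long (0.16). The point at 73% of that stretch is not the path's end: its energy stands 19.3 kcal/mol above the minimum at the product end of the path. The step has a 1.1 kcal/mol reaction energy in electronic energy between the minima at the two ends of the path at B3LYP-D3(BJ)/def2-SVP in the gas phase. B3LYP-D3(BJ)/def2-SVP puts this step's reaction energy too low: on the same geometries ωB97M-V/def2-TZVP gives +13.2 kcal/mol.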